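`C[C:8](=[N+:9]=[CH-:3])[CH2:6][CH2:4]C`

Student: How high is the barrier when the alkyl carbon C4 shifts from C6 to C3 in `[CH-]=[N+]=C(C)CCC`, and what does the saddle point look like?

Tutor: Let me begin with a forecaster who saw only the drawn structures and no number. The forecaster pictured the step as the migration of a saturated carbon from one side of a charged carbon-nitrogen-carbon unit to the other. It reasoned that the migrating carbon would sit between its old and its new partner in a cyclic arrangement closed by the nitrogen and the neighbouring carbon. The forecaster counted six electrons in that cyclic array and concluded that the shift should be permitted by symmetry. A single saddle point of accessible height was therefore expected. The forecaster also argued that trading a charge-separated reactant for a neutral conjugated product should release a great deal of energy. It inferred that this driving force would place the transition state early, with the old bond stretched only somewhat and that the new bond would be the longer of the two.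

Now the structures themselves. The labelled reaction is `C[C:8](=[N+:9]=[CH-:3])[CH2:6][CH2:4]C>>C[C:8](/[N:9]=[CH:3]\[CH2:4]C)=[CH2:6]`. In the reactant C3 carries the formal negative charge and N9 the positive one, and C4 is bonded to C6. In the product, `[CH2:6]=[C:8](C)/[N:9]=[CH:3]\[CH2:4]C`, no formal charges remain. Between the two pictures C4-C3 forms and C4-C6 breaks. C8-C6 rises to a double bond, and C8-N9 drops to a single bond. The reacting atoms C3, N9, C8, C6 and C4 make up a ring of five atoms at the saddle point.

What does that ring look like in the calculation? It shows lengths of 2.37 Å for C4-C3 and 2.17 Å for C4-C6 at the transition state. For the electronic side a convention is needed: the bond orders are of Wiberg's kind, in the IAO basis and the charges are IAO charges, at B3LYP-D3(BJ)/def2-SVP on the data set's geometries. The calculation gives a C4-C3 bond order of 0.40 at the transition state and a C4-C6 bond order of 0.48. The two bonds inside the backbone come with a C8-C6 bond order of 1.40 and a C8-N9 bond order of 1.32. On the two bonds of the migrating carbon: the two forming and breaking bonds have made 46% of their change in bond order on average. The calculation also gives a synchronicity of 0.85 at the transition state.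

Now we need energies, and with them a word on how they are counted: energies are given in electronic energy at B3LYP-D3/TZVP in the gas phase, unless something else is named, and a barrier is counted from the reactant as the data set optimised it on its own. The saddle point and the energies, at B3LYP-D3/TZVP, come from the RGD1 data set, which assigned the saddle point to this reaction with a trained classifier and reports no path followed from it at a DFT level; ours, on the data set's geometries, are the bond orders and charges, at B3LYP-D3(BJ)/def2-SVP. For the forward direction the calculation gives a barrier in electronic energy at B3LYP-D3/TZVP in the gas phase (above the reactant as the data set optimised it on its own) that comes to 60.3 kcal/mol. Between the two sides it gives a reaction energy of -26.4 kcal/mol in electronic energy at B3LYP-D3/TZVP in the gas phase (between the molecules of the two sides, each as the data set optimised it on its own). For the way back it gives a reverse barrier of 86.7 kcal/mol in electronic energy at B3LYP-D3/TZVP in the gas phase (above the product as the data set optimised it on its own).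

With that we can go through the forecast item by item. On the forming bond: the blind forecast of 2.30 Å for C4-C3 at the transition state came out 0.07 Å too short, which counts as a hit. On the breaking bond: the forecast of 2.10 Å for C4-C6 came out 0.07 Å too short, which counts as a hit. On the position of the saddle point: the blind forecast that the transition state would be early does not hold: the transition state is central. On the height of the barrier: the blind forecast of 30.0 kcal/mol for the barrier in electronic energy at B3LYP-D3/TZVP in the gas phase (above the reactant as the data set optimised it on its own) came out 30.3 kcal/mol too low.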